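Look with me at this reaction: `[C@H]1(O)[C@@H]([OH:7])[C@@H](O[C@@H]1CO)n1cc(c2c1nc[nH]c2=O)-c1cc2ccccc2o1.c1(N2CCCC2)cc[n+:9]([C:1](C(C)C)=O)cc1.O=C(C(C)C)[O-:8]>>[C@@H]1([C@@H]([C@H](O)[C@@H](CO)O1)[O:7][C:1](C(C)C)=O)n1c2nc[nH]c(c2c(c1)-c1cc2ccccc2o1)=O.CC(C([OH:8])=O)C.c1cc(N2CCCC2)cc[n:9]1`. The step is an acyl transfer from an acyl pyridinium ion to an alcohol, with a carboxylate taking the proton.

What comes to mind on seeing these structures? The forecaster pictured a single event, with O7 attacking C1 and O8 taking H7. The forecaster had the drawings, the changing bonds, the method and what was asked, but no number.

What should the barrier be made of? The forecaster reasoned that distorting the planar acyl group would cost energy. The branched isopropyl group and the hindered secondary hydroxyl were expected to add to that cost. The forecaster argued that the pyrrolidino group would make the pyridinium a somewhat less reactive acyl donor. That should raise the barrier a little. The forecaster judged the acyl pyridinium very electrophilic all the same. In the gas phase the isobutyrate should be a powerful base. The forecaster inferred one figure for the barrier from that balance.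

And the proton? The forecaster argued that a carboxylate alone should be too weak a base in the gas phase to deprotonate an alcohol, since the acid it forms would be much stronger than the alcohol. It reasoned that the transfer would become favourable only with O7 bonding to C1 and its charge drawn away. The forecaster expected H7 to be shared almost equally between O7 and O8, with the two distances nearly equal.

Now for the calculation. The origin of both geometries and energies is a neural network potential named OrbMol v2. The potential imitates ωB97M-V/def2-TZVPD. A small network taught on like steps at the potential's target DFT level adjusted the electronic energies and left the geometries unchanged. Energies are gas-phase electronic energy, counted from the minimum at the start of the path; at the start of the path the molecules form one complex.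

What is the barrier? You get a barrier of 13.3 kcal/mol, and the blind forecast of 13.0 kcal/mol for the barrier was 0.3 kcal/mol too low. For the step as a whole, you have a reaction energy that comes to -6.9 kcal/mol, from one end of the path to the other, the products lying together as one complex. The barrier counts from a single arrangement and conformer of the partners, and a lower one is not ruled out.

Next, take the acyl carbon. Here the calculation shows O7-C1 at 1.90 Å at the transition state, beside an O7-C1 distance of 1.37 Å at the product end of the path. Its bond to the pyridine nitrogen shows C1-N9 of length 1.46 Å at the reactant end of the path and C1-N9 at 1.54 Å at the transition state. What about bond orders? Wiberg bond orders were taken from GFN2-xTB. The calculation assigns an O7-C1 bond order of 0.33 at the saddle and a C1-N9 bond order of 0.81. The two contacts of H7 carry an O7-H7 bond order of 0.38 and an H7-O8 bond order of 0.44.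

Where does H7 sit, then? Its bond to O7 shows an O7-H7 distance of 1.00 Å at the path's reactant end and O7-H7 at 1.20 Å in the transition structure. The forecast of 1.22 Å for O7-H7 was 0.02 Å too long. On the side of O8 you find an H7-O8 distance of 0.98 Å in the path's last minimum and H7-O8 at 1.21 Å at the saddle point; the forecast of 1.20 Å for H7-O8 turned out 0.01 Å too short. Zero-point energy is left out of the electronic energies, while a hydrogen moves in this step. Not drawn is a hydrogen bond at all three points, from a hydroxyl hydrogen that stays on its atom to an oxygen (two bonds from O8). At the end of this path the pyridine has left the carbon; a shallow tetrahedral adduct on the way is not ruled out at the reference level.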